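Which bonds have to be made and which changed between the labelled atoms in `CC(=O)[N-:8][N+:7](C)=[CH2:1].C/[CH:3]=[CH:5]/C#N>>CC(=O)[N:8]1[N:7](C)[CH2:1][C@@H:3](C)[C@@H:5]1C#N`, and what does the calculation give for the barrier of this step? As drawn, from left to right, this step is a 1,3-dipolar cycloaddition of an azomethine imine to an alkene. C1-C3 and N8-C5 have to be made, and these are the two bonds that form. Nothing has to be broken outright, as the two double bonds of the partners are spent on them: C1-N7 drops to a single bond, and C3-C5 drops to a single bond. The azomethine imine carries C1 as a methylene end, doubly bonded to N7, which bears a methyl group and the formal positive charge. N8, joined to N7, bears the formal negative charge and an acetyl group. In the alkene, C3 bears a methyl group and one hydrogen, C5 a cyano group and one hydrogen, and the methyl and cyano groups stand trans across the double bond. The new bonds close a five-membered ring of N8, N7, C1, C3 and C5. The product has no formal charge at N7 or N8, and C3 and C5 are drawn as stereocentres. The geometries are those optimised in the gas phase, and a solvent model enters by single-point energies on them; a barrier is counted from the separated molecules; barriers are told in electronic energy, at B3LYP-D3(BJ)/def2-SVP. The transition state computed for this step is the exo one. The barrier of this step is 6.0 kcal/mol in the gas phase, 6.9 kcal/mol in a conductor-like polarizable continuum model of toluene, and the shift is +0.9 kcal/mol. Looking at all 222 counted steps of this class, the shift of the barrier has +1.6 kcal/mol as its median and +0.8 kcal/mol to +2.6 kcal/mol as the span of eight in ten; this step is one of the counted; it lies within that span. When a further step of the class is taken up, the barrier in the gas phase plus 1.6 kcal/mol serves as the estimate of the one in the conductor-like model of toluene; the margin on that is 1.0 kcal/mol, the farthest that the span runs from its median; that margin is on the change of medium alone; with 1.0 kcal/mol of margin on 1.6 kcal/mol, eight cases of ten share the sign of the shift, while its size runs from +0.8 kcal/mol to +2.6 kcal/mol. For the step at hand, 6.0 kcal/mol plus 1.6 kcal/mol gives 7.6 kcal/mol; the barrier computed in the conductor-like model of toluene is 6.9 kcal/mol; the gap, 0.7 kcal/mol, lies inside the margin; the barrier in the gas phase, left as it is, lies 0.9 kcal/mol from the value computed in the conductor-like model of toluene.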